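What sits on the reacting atoms before anything moves? The reaction as drawn is `COC(=O)C[N-:4]/[N+:3](C)=[N:8]/C.C[CH:7]=[CH2:6]>>COC(=O)C[N:4]1[N:3](C)[N:8](C)[C@H:7](C)[CH2:6]1`. In the dipole `C/[N:8]=[N+:3](\C)[N-:4]CC(=O)OC`, N4 bears a formal negative charge and a methylene that leads on to the ester group. N3, the middle atom, bears a formal positive charge and a methyl group, and N8 bears a methyl group too. In the alkene `[CH2:6]=[CH:7]C`, C7 carries a methyl group and C6 is the bare methylene end.

The step drawn here, read from left to right, is a 1,3-dipolar cycloaddition of an azimine to an alkene.

Which bonds have to change? N8-C7 forms and N4-C6 forms. C7-C6 drops to a single bond, and N8-N3 drops to a single bond. The product `COC(=O)CN1C[C@@H](C)N(C)N1C` has a five-membered ring of three nitrogens and two carbons. The transition state in question is the exo one.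

What could be said of the cost from the drawing alone? The forecaster reasoned that the exposed anionic N4 and the cationic N3 would give a small frontier gap. The forecaster judged that the dipole would therefore be quite reactive. The forecaster argued that an unactivated alkene would keep the barrier from being tiny. For the overall energy, two strong nitrogen-carbon sigma bonds were expected to replace two pi bonds. The forecaster reasoned that the two weak nitrogen-nitrogen single bonds left in the ring would count against this. A clearly exothermic step was still expected.

What has to be fixed before any number can mean anything? What follows is electronic energy at ωB97M-V/def2-TZVP on geometries from B3LYP-D3(BJ)/def2-SVP in the gas phase wherever nothing else is named, with each barrier counted from the separated molecules.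

How high, then, is the climb to this saddle point? The calculation arrives at a barrier in electronic energy above the separated molecules at ωB97M-V/def2-TZVP//B3LYP-D3(BJ)/def2-SVP in the gas phase that comes to 25.7 kcal/mol.

The blind forecast of 16.0 kcal/mol for the barrier in electronic energy above the separated molecules at ωB97M-V/def2-TZVP//B3LYP-D3(BJ)/def2-SVP in the gas phase came out 9.7 kcal/mol too low.

How much does that figure depend on the level? The barrier in electronic energy above the separated molecules in the gas phase, always with the saddle point and the minima on both sides as optimised at B3LYP-D3(BJ)/def2-SVP, comes to 19.8 kcal/mol at B3LYP-D3(BJ)/def2-SVP, 25.3 kcal/mol at M06-2X/def2-TZVP, 23.1 kcal/mol at ωB97X-D/def2-SVP, 26.6 kcal/mol at ωB97X-D/def2-TZVP and 25.7 kcal/mol at ωB97M-V/def2-TZVP.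

What does each level change against the one that made the geometries? Going from B3LYP-D3(BJ)/def2-SVP to M06-2X/def2-TZVP//B3LYP-D3(BJ)/def2-SVP, in electronic energy in the gas phase, raises the barrier, counted from the separated molecules, by 5.5 kcal/mol. Next, going from B3LYP-D3(BJ)/def2-SVP to ωB97X-D/def2-SVP//B3LYP-D3(BJ)/def2-SVP, in electronic energy in the gas phase, raises the barrier, counted from the separated molecules, by 3.3 kcal/mol. Likewise, going from B3LYP-D3(BJ)/def2-SVP to ωB97X-D/def2-TZVP//B3LYP-D3(BJ)/def2-SVP, in electronic energy in the gas phase, raises the barrier, counted from the separated molecules, by 6.8 kcal/mol.

And what of a medium around the molecules? Going from the gas phase to a conductor-like polarizable continuum model of acetonitrile at B3LYP-D3(BJ)/def2-SVP, in electronic energy, raises the barrier, counted from the separated molecules, by 1.8 kcal/mol. In turn, going from the gas phase to the SMD (solvation model based on density) continuum model of acetonitrile at B3LYP-D3(BJ)/def2-SVP, in electronic energy, raises the barrier, counted from the separated molecules, by 1.2 kcal/mol. Lastly, going from the gas phase to the SMD (solvation model based on density) continuum model of toluene at B3LYP-D3(BJ)/def2-SVP, in electronic energy, moves the barrier, counted from the separated molecules, by 1.0 kcal/mol, which counts as about the same.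

Where does the step lead?

The path closes with a -33.8 kcal/mol reaction energy in electronic energy between the minima at the two ends of the path at ωB97M-V/def2-TZVP//B3LYP-D3(BJ)/def2-SVP in the gas phase.

The geometries' own level shows a -28.4 kcal/mol reaction energy in electronic energy between the minima at the two ends of the path at B3LYP-D3(BJ)/def2-SVP in the gas phase.

The step has a -34.7 kcal/mol reaction energy in electronic energy between the separate, relaxed molecules of the two sides at ωB97M-V/def2-TZVP//B3LYP-D3(BJ)/def2-SVP in the gas phase.

On the reaction energy, the blind forecast of -30.0 kcal/mol for the reaction energy in electronic energy between the separate, relaxed molecules of the two sides at ωB97M-V/def2-TZVP//B3LYP-D3(BJ)/def2-SVP in the gas phase came out 4.7 kcal/mol too high.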